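Which bonds have to be made and broken in `CC(=O)O/[CH:1]=[CH:3]/[CH:5]=[CH2:6].C1CC1[CH:2]=[S:4]>>CC(=O)O[C@H:1]1[CH:3]=[CH:5][CH2:6][S:4][C@H:2]1C1CC1`, and what does the calculation say about its barrier?

Two bonds have to be made, C1-C2 and C6-S4, and no bond breaks outright. The step drawn here, read from left to right, is a hetero-Diels-Alder reaction of a diene with a thiocarbonyl compound. The diene is `[CH2:6]=[CH:5]/[CH:3]=[CH:1]/OC(C)=O`, a chain of four carbons running C1, C3, C5, C6, drawn with the double bonds C1-C3 and C5-C6. C1 carries the acetoxy group through its oxygen, and C6 is a methylene end. The thiocarbonyl compound is `[S:4]=[CH:2]C1CC1`: its C2 bears a hydrogen and a cyclopropyl group and is joined to S4 by a double bond. In the step, C1-C3, C5-C6 and C2-S4 each drop to a single bond, and C3-C5 rises to a double bond. The product `CC(=O)O[C@H:1]1[CH:3]=[CH:5][CH2:6][S:4][C@H:2]1C1CC1` has a new six-membered ring of five carbons and one sulfur. In that ring C1 now bears the acetoxy group and a hydrogen, C2 bears the cyclopropyl group and a hydrogen, and C6 is a methylene group on sulfur.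

Gas phase, electronic energies, barriers from the separated molecules; the geometries come from B3LYP-D3(BJ)/def2-SVP. +6.2 kcal/mol: by so much this step's barrier moves from B3LYP-D3(BJ)/def2-SVP, 4.4 kcal/mol, to ωB97M-V/def2-TZVP, 10.6 kcal/mol. The 148 steps of its class computed alike show +6.1 kcal/mol in the median for that change, eight of ten between +3.9 kcal/mol and +7.2 kcal/mol: this step lies inside that span. On a next step computed alike the B3LYP-D3(BJ)/def2-SVP barrier and the class's median together estimate the barrier that ωB97M-V/def2-TZVP would give, allowance 2.2 kcal/mol: no fewer than eight of ten counted steps lay within the allowance. Left as they are, this step's two barriers are 6.2 kcal/mol apart; adding the median gives 10.5 kcal/mol and leaves 0.1 kcal/mol: within the allowance. None of the 148 steps counted is this step.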